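Notes to self on the methane loss from `CC(N)NN`, labelled `N[CH:6]([NH:9][NH2:4])[CH3:2]`.

Start with what sits where. C6 is the central carbon. It carries the methyl group C2, an unlabelled amino group, one hydrogen, and the nitrogen N9. N9 is joined to the terminal nitrogen N4, and H4 is one of the hydrogens on N4. The chain from the methyl carbon to the hydrogen it will pick up therefore runs C2, C6, N9, N4, H4.

The whole reaction as drawn is `N[CH:6]([NH:9][NH2:4])[CH3:2]>>[H]/[N:4]=[NH+:9]/[CH-:6]N.[CH4:2]`. The products are methane, `[CH4:2]`, and `[H]/[N:4]=[NH+:9]/[CH-:6]N`. In the second product the drawing puts a formal negative charge on C6, a formal positive charge on N9, and a double bond between N9 and N4. The amino group stays on C6 throughout.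

Reading the two sides against each other gives the bond list. C6-C2 breaks. N4-H4 breaks. C2-H4 forms, and that is the new bond of methane. The methyl group leaves C6 and takes H4 with it from two atoms further down the chain.

Questions to carry along the path. How high is the barrier? Where on the path does the transition state lie? Do the two bonds to H4 change together or one after the other? Where do the atoms stand at the product end?

Conventions, so I do not mix things up later: unless something else is named, an energy here is an electronic energy at B3LYP-D3(BJ)/def2-SVP in the gas phase, and a barrier is counted from the minimum at the reactant end of the path; and the bond orders are of Wiberg's kind, in the IAO basis.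

First stop, on the reactant side of the path. The things to look at are the distance between C6 and its methyl carbon, the gap from C2 to H4, and the hold of N4 on H4. In the calculation, 24% into the stretch of the path in which the bonds change, the electronic energy at B3LYP-D3(BJ)/def2-SVP in the gas phase stands at 39.8 kcal/mol above the minimum at the reactant end of the path; C2-H4 is 2.08 Å long (bond order 0.04), C6-C2 is 2.14 Å long (0.72), N4-H4 is 1.03 Å long (0.88).

Next, the top. As for its position, the transition state comes at 64% of the stretch of the path in which the bonds change. The climb to it comes out as a barrier in electronic energy above the minimum at the reactant end of the path at B3LYP-D3(BJ)/def2-SVP in the gas phase that comes to 59.0 kcal/mol. Single points on the same geometries yield a barrier in electronic energy above the minimum at the reactant end of the path at ωB97M-V/def2-TZVP//B3LYP-D3(BJ)/def2-SVP in the gas phase that comes to 66.6 kcal/mol.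

Now H4 itself. It has one bond to give up and one to make. How are these two changes timed? The computed bond orders say that along the path C2-H4 and N4-H4 change together.

Last stop, the product end. What to check here is whether methane is finished as a molecule of its own, what distance separates C2 from C6, and what is left between N4 and H4. On the computed path, 99% into the stretch of the path in which the bonds change, the electronic energy at B3LYP-D3(BJ)/def2-SVP in the gas phase stands at 30.3 kcal/mol above the minimum at the reactant end of the path; C2-H4 is 1.10 Å long (bond order 0.88), C6-C2 is 2.80 Å long (0.02), N4-H4 is 1.82 Å long (0.09).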